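`C/[N+:4]([CH2-:9])=[CH:1]/[C:2](C)=O.C[CH:8]=[CH2:7]`

One group changes and nothing else: C8 of the alkene carries a methyl group in the methyl member and a trifluoromethyl group in the trifluoromethyl member. Drawn out, the two reactions are `C/[N+:4]([CH2-:9])=[CH:1]/[C:2](C)=O.C[CH:8]=[CH2:7]>>C[N:4]1[CH2:9][C@@H:8](C)[CH2:7][C@@H:1]1[C:2](C)=O` and `C/[N+:4]([CH2-:9])=[CH:1]/[C:2](C)=O.FC(F)(F)[CH:8]=[CH2:7]>>C[N:4]1[CH2:9][C@H:8](C(F)(F)F)[CH2:7][C@H:1]1[C:2](C)=O`. The other reactant, `C/[N+:4]([CH2-:9])=[CH:1]/[C:2](C)=O`, is identical in both.

Two bonds form, C1-C7 and C9-C8, and C7-C8 and C1-N4 each drop to a single bond. Each product holds a five-membered ring with one nitrogen. The varied group stands directly on C8, an atom of a forming bond, and C7, the end of the other forming bond, is its neighbour.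

That leaves several open questions. What does the change do to the barrier? How far does the bond at C8 get at the transition state, and how far the bond at C7? How evenly do the two bonds change? Where does the step end?

The barrier comes first, and with it the convention for every energy: here the level is ωB97M-V/def2-TZVP//B3LYP-D3(BJ)/def2-SVP in the gas phase, energies are told in electronic energy and a barrier is measured from the separated molecules, save where something else is named. In the calculation, from the methyl member to the trifluoromethyl member the barrier in electronic energy above the separated molecules at ωB97M-V/def2-TZVP//B3LYP-D3(BJ)/def2-SVP in the gas phase goes down by 7.3 kcal/mol, from 7.4 kcal/mol to 0.1 kcal/mol.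

Now the saddle points themselves. The transition state of the methyl member is endo, with the acetyl carbonyl group s-cis to the C1-N4 double bond, and that of the trifluoromethyl member is endo, with that carbonyl group again s-cis. The next questions concern the forming bonds, and by bond order is meant the Wiberg bond order in the IAO basis, at B3LYP-D3(BJ)/def2-SVP.

The bond on the changed atom comes up for inspection before anything else. How far has C9-C8 come in each member? At this point, the share of its change in bond order that C9-C8 has made at the transition state of the methyl member, 36%, is larger than that at the transition state of the trifluoromethyl member, 30%.

What of C1-C7, one atom away from the group, and of the mean over both new bonds? The two members are about the same in the mean share of their change in bond order that the two forming bonds have made and the share of its change in bond order that C1-C7 has made, all at the transition state.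

How do the two new bonds stand to each other inside the trifluoromethyl member? There, C9-C8 and C1-C7 are about equally far along at the transition state of the trifluoromethyl member. How evenly do the bonds change in each member? The synchronicity at the transition state of the methyl member, 0.81, is smaller than that at the transition state of the trifluoromethyl member, 0.94.

Where does the saddle point lie on the path? In the calculation, the transition state is early in both members.

Where does the step end? For the two products, the reaction energy in electronic energy between the separate, relaxed molecules of the two sides at ωB97M-V/def2-TZVP//B3LYP-D3(BJ)/def2-SVP in the gas phase for the methyl member, -56.8 kcal/mol, is higher than that for the trifluoromethyl member, -59.1 kcal/mol.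

A final look goes to the barriers from the method that supplied the geometries. There, the barrier in electronic energy above the separated molecules at B3LYP-D3(BJ)/def2-SVP in the gas phase for the trifluoromethyl member, -4.4 kcal/mol, is lower than that for the methyl member, 3.5 kcal/mol.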